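`CC(C)[N:4]=[N+:6]=[N-:1].C1[CH:5]=[CH:9]1`

Ring of five atoms where the bonds change: N4, N6, N1, C9, C5. Three of these are the azide's nitrogens, and two are the alkene carbons of the small ring. Whole reaction as drawn, for later reference: `CC(C)[N:4]=[N+:6]=[N-:1].C1[CH:5]=[CH:9]1>>CC(C)[N:4]1[N:6]=[N:1][C@@H:9]2C[C@H:5]12`.

Partner one is isopropyl azide, `CC(C)[N:4]=[N+:6]=[N-:1]`. It has an unbranched chain of three nitrogens. N4 is the inner end and carries the isopropyl group, attached through that group's central carbon. N6 is the middle nitrogen, with the formal plus charge. N1 is the bare terminal nitrogen, with the formal minus charge.

Partner two is cyclopropene, `C1[CH:5]=[CH:9]1`. Its three-membered ring consists of C5, C9 and one methylene carbon. C5 and C9 are joined by the double bond, and each bears one hydrogen. The free molecule has no substituent on either alkene carbon, and the methylene carbon sits next to both. As drawn, C5 and C9 are alike; the labels only record which nitrogen goes to which carbon.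

What happens in this step: N4-C5 forms, N1-C9 forms, N4-N6 drops to a single bond, and C5-C9 drops to a single bond.

The product is `CC(C)[N:4]1[N:6]=[N:1][C@@H:9]2C[C@@H:5]21`, a bicycle with no formal charges. Its five-membered triazoline ring runs N4, N6, N1, C9, C5, and the double bond of that ring lies between N6 and N1. The isopropyl group stays on N4, now a ring nitrogen bonded to C5. The methylene carbon stays bonded to C5 and C9, and these three atoms still make up a three-membered ring. The two rings share the edge between C5 and C9, and each of these carbons keeps its hydrogen.

This reaction's class has a card, which rests on 52 reactions of our own computing; each is, as drawn, a 1,3-dipolar cycloaddition of an azide to an alkene, and has a path that joins its two ends; all of them pair an azide with a cyclopropene. At ωB97M-V/def2-TZVP//B3LYP-D3(BJ)/def2-SVP in the gas phase, all energies are electronic; a barrier counts from the separated molecules. The card's median barrier is 14.8 kcal/mol, and eight of ten of its barriers lie between 13.7 kcal/mol and 15.8 kcal/mol. As an estimate for a member left out, the median of the others has a mean absolute error of 0.9 kcal/mol; for 90% of the members it lies within two kcal/mol. This reaction's own estimate, made without it, is 14.8 kcal/mol. Computed for this reaction itself, the barrier is 13.9 kcal/mol. Against the card's middle eight tenths this barrier lies inside the span. At 0.9 kcal/mol too high, the estimate's miss is about as large as the card's mean error of 0.9 kcal/mol. At the saddle point, for N4-C5 eight of ten of the card's reactions have 2.21 Å to 2.31 Å, the card estimates 2.25 Å, and the calculation gives 2.21 Å; for N1-C9 eight of ten of the card's reactions have 2.19 Å to 2.26 Å, the card estimates 2.23 Å, and the calculation gives 2.26 Å. Judged by how far the bond changes have come, the transition state is early.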